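How far along its path does the saddle point of this step lie, and where does that put it among steps of its kind?

Start with the groups on and next to the reacting atoms in the step as drawn, `C[C:6]1=[CH:7][C@H:9](C)[C:5](=[O:8])[CH2:2]1>>C[C:6](/[CH:7]=[CH:9]\C)=[CH2:2].[C-:5]#[O+:8]`. The carbonyl carbon C5 carries O8, has no hydrogen and is bonded to two carbons, C9 and C2. C9 bears a methyl group and one hydrogen, and it is a stereocentre as drawn. C2 is a methylene carbon with two hydrogens. So the two carbons on C5 differ: one carries a methyl group and the other carries none. Beyond them lies the double bond between C6 and C7. C6 is joined to C2 and bears the second methyl group. C7 is joined to C9 and bears one hydrogen.

The reactant `CC1=C[C@H](C)C(=O)C1` is a cyclic ketone with five ring atoms. On the right stand the diene `C=C(C)/C=C\C` and carbon monoxide `[C-]#[O+]`. As drawn, from left to right, this step is a cheletropic loss of carbon monoxide from a cyclic ketone to a diene.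

Now the account of the bonds. Two bonds break, C9-C5 and C2-C5, and both of them end at the carbonyl carbon. C5 and O8 leave as one small molecule, and the carbon chain C2, C6, C7, C9 stays behind, open at both ends. No new bond forms between atoms that were apart in the ketone. The changes in the chain are changes of bond order. C9-C7 rises to a double bond. C6-C2 rises to a double bond. C7-C6 drops to a single bond, and it is the central bond of the diene. C5-O8, a double bond in the ketone, is drawn as a triple bond in carbon monoxide, with a formal negative charge on C5 and a formal positive charge on O8.

In the diene, C2 is the methylene end and C9 is the other end, with its methyl group and one hydrogen; it is a stereocentre no longer. The methyl group on C6 stays on that inner carbon. Every hydrogen stays on the carbon that bears it in the ketone.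

How far have C9-C5 and C2-C5 come at the saddle point?

Counted from the minimum at the reactant end of the path, the energies are electronic, at B3LYP-D3(BJ)/def2-SVP in the gas phase; how far a bond has come is measured by the share made of its change in Wiberg bond order from end to end of the path. 57.5 kcal/mol is the barrier, +29.5 kcal/mol the reaction energy. The saddle point has C9-C5 at 2.11 Å (bond order 0.39) and C2-C5 at 2.19 Å (bond order 0.37). At the saddle point the two breaking bonds have come 60% of their way on the mean; its class, 333 steps computed alike, has a median of 58%, with eight of ten from 56% to 60%: this step lies at the upper edge of that span, within a point of its end. Halved at the median of their reaction energies, +28.4 kcal/mol, these steps show a median of 57% at the saddle points of the less uphill half and of 58% in the other half: within a point of each other: in this class the two halves do not part; this step is of the more uphill half. Over 87 classes computed alike the classes' saddle points lie at a median of 27% in the most downhill third of the classes, by their median reaction energies (-107.9 kcal/mol to -31.5 kcal/mol), of 39% in the middle third and of 51% in the third at the uphill end (-9.5 kcal/mol to +39.7 kcal/mol); this step's class, at +28.4 kcal/mol, stands in the last third; for related steps textbooks know this direction, the more downhill the earlier the saddle point, as the Hammond postulate. A next step of this step's class has 2 points to allow for around the class's median: eight of ten or more of its steps keep within that.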